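Notes on this step: `C/[CH:3]=[C:6](\C)[O:7][B:4](C)C.C[CH:9]=[O:5]>>C[C@H:3]([C:6](C)=[O:7])[C@H:9](C)[O:5][B:4](C)C`. C3 carries a methyl group and a hydrogen, C6 a methyl group and O7, and B4 two methyl groups; on the other molecule, C9 carries a methyl group and a hydrogen. The step drawn here, read from left to right, is an aldol addition of a boron enolate to an aldehyde over a ring of six in which boron passes from the enolate's oxygen to the aldehyde's. On the left stand two molecules: the enolate `C/[CH:3]=[C:6](\C)[O:7][B:4](C)C`, whose C3 and C6 share a double bond and whose O7 links C6 to B4, and the aldehyde `C[CH:9]=[O:5]`, with a double bond from C9 to O5. On the right stands one molecule, `C[B:4](C)[O:5][C@@H:9](C)[C@H:3](C)[C:6](C)=[O:7]`: a ketone with its carbonyl carbon at C6, where C6 is bonded to C3, C3 to C9, C9 to O5, and O5 to B4. Two bonds are new on the product side: C3-C9 forms, joining the two carbon skeletons, and B4-O5 forms. One is gone: O7-B4 breaks. C6-O7 rises to a double bond. C3-C6 drops to a single bond, and O5-C9 drops to a single bond. C3 and C9 are both drawn as stereocentres in the product. Each reaction energy is taken between the separate, relaxed molecules of the two sides; electronic energies in the gas phase are used throughout; both levels are run on one set of geometries, from B3LYP-D3(BJ)/def2-SVP. For this step the calculation gives a reaction energy of -23.6 kcal/mol at B3LYP/def2-SVP and of -30.1 kcal/mol at B3LYP-D3(BJ)/def2-SVP; that is a shift of -6.5 kcal/mol. Over 54 counted steps of this class, the same change of level shifts the reaction energy by -5.6 kcal/mol in the median, by -7.0 kcal/mol to -2.9 kcal/mol in eight of ten; among those counted, this step lies inside that span. As to a further step of the class, the estimate of the reaction energy at B3LYP-D3(BJ)/def2-SVP is the value at B3LYP/def2-SVP less 5.6 kcal/mol; 2.7 kcal/mol is the margin, as far as that span reaches from the median; the margin tells how well the one level can stand in for the other in this class, not how accurate either is. Applied to this step, the rule turns -23.6 kcal/mol into -29.2 kcal/mol (less 5.6 kcal/mol), against -30.1 kcal/mol at B3LYP-D3(BJ)/def2-SVP, 0.9 kcal/mol away, inside the margin.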